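At the reactant end of the path sits an open chain, `N#C[C:1](=[CH2:2])[CH-:8][N+:5]#[C:9]C1CC1`. I read it from the left. C1 carries the cyano group and has no hydrogen. It is double-bonded to the methylene carbon C2 and single-bonded to C8. C8 has one hydrogen and a formal negative charge. Next along the chain comes N5, with a formal positive charge, and N5 is triple-bonded to C9. C9 carries the cyclopropyl ring.

The other side of the drawing is `N#C[C:1]1=[CH:8][N:5]=[C:9](C2CC2)[CH2:2]1`, and it has a five-membered ring. The atoms of that ring are C1, C8, N5, C9 and C2. The cyano group stays on C1 and the cyclopropyl ring stays on C9. C2 has two hydrogens on both sides of the drawing, and C8 keeps its one hydrogen. The product as drawn carries no formal charges.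

As drawn, from left to right, this step is a 1,5-electrocyclisation of a C-vinyl nitrile ylide.

One new bond has to be made: C9-C2 forms, and it joins C9 to the methylene carbon. In the drawing, C1-C2 drops to a single bond and C8-C1 rises to a double bond. C9-N5 is drawn triple on the left and double on the right.

That is what the drawing tells me, and the energies have to come from the calculation. For the numbers, energies are given in electronic energy at B3LYP-D3(BJ)/def2-SVP in the gas phase and a barrier is counted from the minimum at the reactant end of the path, unless something else is named. For the bonds, by bond order is meant the Wiberg bond order in the IAO basis, by charge the IAO charge.

The atoms to watch are C2 and C9. 1% of the way along the stretch of the path in which the bonds change, the electronic energy at B3LYP-D3(BJ)/def2-SVP in the gas phase lies 7.8 kcal/mol above the minimum at the reactant end of the path; C9-C2 measures 2.79 Å (bond order 0.15).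

How high is the climb to the top of this path? The calculation gives a barrier of 10.9 kcal/mol at B3LYP-D3(BJ)/def2-SVP in the gas phase, in electronic energy, above the minimum at the reactant end of the path. Beside it stands a barrier of 8.2 kcal/mol at ωB97M-V/def2-TZVP//B3LYP-D3(BJ)/def2-SVP in the gas phase, in electronic energy, above the minimum at the reactant end of the path.

Where does the transition state lie? The transition state comes at 30% of the stretch of the path in which the bonds change.

How far has the forming bond come at that transition state? Early or late is judged here by the bond order: the forming bond has come 24% of its way at the transition state (early under 40%, late over 60%), which makes it early; the place on the way, in per cent of the stretch, is a second measure.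

And where does C9-C2 reach half of its change? C9-C2 reaches half of its change at 50% of the stretch of the path in which the bonds change.

Then look again at C2 and C9. 97% of the way along the stretch of the path in which the bonds change, the electronic energy at B3LYP-D3(BJ)/def2-SVP in the gas phase lies 29.5 kcal/mol below the minimum at the reactant end of the path; C9-C2 measures 1.66 Å (bond order 0.96).

From the point at 97% of that stretch the energy has 15.5 kcal/mol yet to fall to the minimum at the product end of the path. The step comes out with a -45.0 kcal/mol reaction energy at B3LYP-D3(BJ)/def2-SVP in the gas phase, in electronic energy, between the minima at the two ends of the path. B3LYP-D3(BJ)/def2-SVP puts this step's reaction energy too high: on the same geometries ωB97M-V/def2-TZVP gives -52.8 kcal/mol.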